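Let us put the step on the board: `[O-:5][c:6]1csc(nc1=O)-c1c(N)cccc1.c1cc(ccc1F)[CH2:2][Br:9]>>c1(ccc(cc1)[CH2:2][O:5][c:6]1csc(-c2ccccc2N)nc1=O)F.[Br-:9]`.

The forecaster thought that the anionic oxygen O5 would attack the benzylic carbon C2 from the back and expel bromide in one step. In kind, the step is a substitution of halide by an aryloxide. In the drawing, O5 carries the formal negative charge and sits on C6, while C2 carries Br9 and the fluorinated ring. O5-C2 forms and C2-Br9 breaks.

Let us go through the forecaster's case slowly. The forecaster reasoned that O5 would not behave as a localised anion. It reasoned that the charge would spread into the neighbouring ring carbonyl and the sulfur-containing ring, but it was mistaken about the carbonyl, which is cross-conjugated: the charge spreads onto the ring CH next to sulfur. A nucleophile of that kind should be weaker, and its barrier should be higher than that of a hard, localised oxygen anion. Bromide should leave well, and the forecaster judged the benzylic carbon unhindered. The aromatic ring should stabilise the carbon under attack by conjugation, and the para fluorine should have a small net effect. The forecaster thought that contacts between the benzylic hydrogens and the oxygen atoms might stabilise the reactant pair. The forecaster concluded with one figure for the barrier.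

The geometry came next. The forecaster reasoned that the stabilised anion would make the step moderately exothermic. It reasoned that such a step would have a fairly central transition state. The forecaster assumed that the benzylic carbon would favour long partial bonds there. The forecaster concluded with one length for each of the two bonds.

We now turn to the calculation and begin with the energy.

The origin of the structures and energies is a neural network potential named OrbMol v2.

Values are gas-phase free energy (low modes after Grimme, 298 K, 1 atm), counted from the partners' complex, where nothing else is named.

How high is the barrier? The calculation finds a 15.1 kcal/mol barrier. The blind forecast of 13.0 kcal/mol for the barrier ended up 2.1 kcal/mol too low. A single initial conformer underlies the barrier.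

Now we can look at the bonds. GFN2-xTB yielded both the charges and the Wiberg bond orders.

We begin with the new bond to oxygen. The computed saddle point has O5-C2 at 2.07 Å at the saddle point. The forecast of 2.03 Å for O5-C2 came out 0.04 Å too short. On the other side of the step, we read O5-C2 at 1.43 Å at the product end of the path. Back on the board at the transition state, we write a bond order of 0.27 for O5-C2 at the saddle, beside a bond order of 1.34 for C6-O5.

What do the two reacting molecules carry? As for the charges, the substrate has given up charge at the transition state, and the fluorobenzyl bromide has taken up charge at the transition state.

That leaves the bond to bromine. Here we note a bond order of 0.47 for C2-Br9 in the transition structure. Its lengths are C2-Br9 at 1.98 Å in the path's first minimum and C2-Br9 at 2.50 Å at the saddle point. The guess of 2.38 Å for C2-Br9 proved 0.12 Å too short. The potential was fitted to ωB97M-V in def2-TZVPD.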